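Notes to self on this step: `Fc1c(F)c(F)c([C@H:6]2[CH2:7][C:4](c3ccccc3)=[N:8]2)c(F)c1F>>Fc1c(F)c(F)c(/[CH:6]=[N:8]/[C:4](c2ccccc2)=[CH2:7])c(F)c1F`. Start with the bonds. C7-C6 breaks, and that is the only bond drawn as lost. No new connection appears between atoms that were apart. C7-C4 rises to a double bond, N8-C6 rises to a double bond, and C4-N8 drops to a single bond.

Reading the left side: a four-membered ring of C4, C7, C6 and N8, with a phenyl group on C4 and a pentafluorophenyl group on C6. Reading the right side: that ring is gone, and an open chain runs C6, N8, C4, C7, with a methylene end at C7. N8 keeps both its neighbours and now stands between them in the chain. Each aryl group stays on its carbon. C7 carries two hydrogens on both sides and C6 carries one on both sides, so no hydrogen moves. The two sides are isomers. C6 is a stereocentre on the left and is none on the right.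

The step drawn here, read from left to right, is a four-electron ring opening of a 1-azetine.

The saddle point and the minima on both sides were optimised at B3LYP-D3(BJ)/def2-SVP. Every other level here is a single point on those structures. What is open: how high is the saddle point above the ring? Does the open chain end up below the ring or above it? And how far do those two numbers differ from one level to the next?

The level is B3LYP-D3(BJ)/def2-SVP in the gas phase and the energies are given in electronic energy, unless something else is named; a barrier is counted from the reactant at its lowest located minimum. The ring opening has a 29.9 kcal/mol barrier in electronic energy above the reactant at its lowest located minimum at B3LYP-D3(BJ)/def2-SVP in the gas phase. For the ring-to-chain change, the calculation has a -4.7 kcal/mol reaction energy in electronic energy between the separate, relaxed molecules of the two sides at B3LYP-D3(BJ)/def2-SVP in the gas phase.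

Next is B3LYP-D3(BJ)/def2-TZVP, with a second basis set and nothing reoptimised. Here the step has a 28.6 kcal/mol barrier in electronic energy above the reactant at its lowest located minimum at B3LYP-D3(BJ)/def2-TZVP//B3LYP-D3(BJ)/def2-SVP in the gas phase. Going from B3LYP-D3(BJ)/def2-SVP to B3LYP-D3(BJ)/def2-TZVP//B3LYP-D3(BJ)/def2-SVP, in electronic energy in the gas phase, lowers the barrier, counted from the reactant at its lowest located minimum, by 1.3 kcal/mol. The two sides stand at a -5.4 kcal/mol reaction energy in electronic energy between the separate, relaxed molecules of the two sides at B3LYP-D3(BJ)/def2-TZVP//B3LYP-D3(BJ)/def2-SVP in the gas phase.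

Then another functional and another basis set at once: ωB97X-D/6-311+G(d,p), again a single point on the same optimised structures. This time the step has a 35.3 kcal/mol barrier in electronic energy above the reactant at its lowest located minimum at ωB97X-D/6-311+G(d,p)//B3LYP-D3(BJ)/def2-SVP in the gas phase. Going from B3LYP-D3(BJ)/def2-SVP to ωB97X-D/6-311+G(d,p)//B3LYP-D3(BJ)/def2-SVP, in electronic energy in the gas phase, raises the barrier, counted from the reactant at its lowest located minimum, by 5.3 kcal/mol. For the two sides, the calculation now has a 2.2 kcal/mol reaction energy in electronic energy between the separate, relaxed molecules of the two sides at ωB97X-D/6-311+G(d,p)//B3LYP-D3(BJ)/def2-SVP in the gas phase.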